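In `N#Cc1ccc([N:6]=[N+:9]=[N-:5])cc1.O=C[CH:8]=[CH2:3]>>N#Cc1ccc([N:6]2[N:9]=[N:5][C@@H:8](C=O)[CH2:3]2)cc1`, the bonds that have to be made are N6-C3 and N5-C8, and none has to be broken outright. The step drawn here, read from left to right, is a 1,3-dipolar cycloaddition of an azide to an alkene. The azide `N#Cc1ccc([N:6]=[N+:9]=[N-:5])cc1` is a benzene ring with two groups opposite each other, a cyano group and the azide chain. N6 is the chain's nitrogen on the ring carbon, N9 its central nitrogen with a formal positive charge, and N5 its terminal nitrogen with a formal negative charge. The alkene `[CH2:3]=[CH:8]C=O` is acrolein: C3 is its methylene end, and C8 bears one hydrogen and the formyl group. N6-C3 joins the aryl-bearing nitrogen to the methylene end, and N5-C8 joins the terminal nitrogen to the carbon with the formyl group. N6-N9 drops to a single bond, and C3-C8 drops to a single bond. The formal charges on N9 and N5 are gone in the product `N#Cc1ccc([N:6]2[CH2:3][C@H:8](C=O)[N:5]=[N:9]2)cc1`, a five-membered ring of N6, N9, N5, C8 and C3 with one nitrogen-nitrogen double bond, between N9 and N5. N6 there has three single bonds, to the aryl carbon, to N9 and to C3. C3 is a methylene group, and C8 is a stereocentre that keeps its hydrogen and its formyl group, drawn with one configuration. A barrier is counted from the separated molecules; no structure was relaxed in a solvent model: each such model acts on the gas-phase geometries as they are; barriers are told in electronic energy, at B3LYP-D3(BJ)/def2-SVP. For this step the calculation gives a barrier of 11.8 kcal/mol in a conductor-like polarizable continuum model of acetonitrile and of 10.3 kcal/mol in the SMD (solvation model based on density) continuum model of acetonitrile; the shift with the change of model is -1.5 kcal/mol. With 647 steps of this class counted, the median shift of the barrier is -1.4 kcal/mol; eight of ten lie between -1.7 kcal/mol and -1.0 kcal/mol; this step, itself counted, lies within that span. For a further step that belongs to this class, take 1.4 kcal/mol off the value in the conductor-like model of acetonitrile, and the result estimates that step's barrier in the SMD model of acetonitrile, plus or minus 0.4 kcal/mol, the span's greatest distance from the median; the margin is as wide as the shift scatters in the class and says nothing of a model's accuracy. Taking this step as the case, 11.8 kcal/mol less 1.4 kcal/mol is 10.4 kcal/mol; the barrier computed in the SMD model of acetonitrile is 10.3 kcal/mol, so that 0.1 kcal/mol lies between the two, inside the margin; the barrier in the conductor-like model of acetonitrile, left as it is, lies 1.5 kcal/mol from the value computed in the SMD model of acetonitrile.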